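`O=C(Nc1c[cH:5][c:10](-[c:7]2[cH:1]c(cc[c:6]2[Cl:2])Cl)[c:3]([NH2:4])n1)c1n(C)ncc1`
`c1c(c(Cl)cc(Cl)c1)[C@H](n1cncc1)[c:16]1[c:11](-[c:18]2[cH:14]cc(Cl)c[c:17]2[Cl:15])[cH:12]n(c1)CC`

I start with the rings. A pyridine ring holds a benzene ring through the single bond C7-C10. The benzene ring carries a chlorine on C6, and a further chlorine sits beyond C1. On the pyridine, an amide nitrogen stands on the carbon next to the ring nitrogen, and the carbonyl of that amide leads to a methylpyrazole. Here is compound P: `O=C(Nc1c[cH:5][c:10](-[c:7]2[cH:1]c(cc[c:6]2[Cl:2])Cl)[c:3]([NH2:4])n1)c1n(C)ncc1`. The second drawing has a pyrrole ring with an ethyl group on its nitrogen. That pyrrole holds a benzene ring through the single bond C18-C11, and a further chlorine sits opposite C18. The neighbour C16 carries a carbon that holds an imidazole and another chlorinated benzene ring. Here is compound Q: `c1c(c(Cl)cc(Cl)c1)[C@H](n1cncc1)[c:16]1[c:11](-[c:18]2[cH:14]cc(Cl)c[c:17]2[Cl:15])[cH:12]n(c1)CC`.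

A neural network potential named OrbMol v2 produced the geometries and energies. I want the motion before anything else. In each the step is a rotation about the bond linking two aromatic rings, through the plane. I read the atoms flanking each axis. Around C7-C10 of compound P, C1 bears a hydrogen, C6 bears a chlorine, C5 bears a hydrogen and C3 bears an amino group. Next to the axis of compound Q, C17 bears a chlorine, C14 bears a hydrogen, C16 bears a branched alkyl carbon and C12 bears a hydrogen. Both benzene rings bring a chlorine and a hydrogen to the axis. The partner rings differ in kind, pyridine against pyrrole. They share only a hydrogen on one flank, and on the other an amino nitrogen stands against a branched carbon.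

Which atoms pass each other? Going through the plane brings C6 of compound P past C5 and C1 past C3. At the transition state C17 of compound Q faces C12 and C14 faces C16. In both, the chlorine goes past a hydrogen. The remaining hydrogen goes past the amino group in one and the branched carbon in the other.

I take compound P first. The twist about C7-C10 of compound P goes from about 65° in the form it leaves to 7° in the transition state and to about 70° in the form it reaches. The dihedral angle C6-C7-C10-C3 of compound P is 173° in the transition state. I follow the chlorine flank. At the transition state, where C6 of compound P meets C5, Cl2···H5 is down to 2.27 Å. Then I follow the hydrogen flank. Where C1 of compound P passes C3, H1···H4 closes to 1.81 Å in the transition structure. I check the axis itself and the angle beside it. At the saddle point C7-C10 of compound P comes to 1.50 Å; it is 1.48 Å in the form it leaves and 1.48 Å in the form it reaches. The angle C6-C7-C10 of compound P goes from 123° in the form it leaves to 126° in the transition state and to 123° in the form it reaches.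

What does this passage cost? Values are gas-phase electronic energy, measured from the starting form. The profile gives a saddle point 16.1 kcal/mol above the start for compound P. Each barrier comes from one starting conformer only. End minus start of compound P comes to 0.4 kcal/mol, and the two count as level. The potential was built to copy ωB97M-V with def2-TZVPD.

Now I turn to the pyrrole. The angle between the two ring planes of compound Q goes from about 60° in the form it leaves to 2° at the transition state and to about 60° in the form it reaches. Where C17 of compound Q passes C12, the nearest approach is Cl15···H12 at 2.41 Å. Then I reach a climb of 6.8 kcal/mol to the saddle point for compound Q. Counted from the start, the final form of compound Q is 1.9 kcal/mol higher.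

I set the barriers side by side. From compound Q to compound P the barrier goes up by 9.3 kcal/mol. I hold that gap against the drawings, where the flanks and the ring kinds both differ. These are different molecules, so a gap in barrier need not come from the axis alone. My comparison stays with these structures. Each molecule has a single computed transition state here, and more may exist.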